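`C=[C:7]([O:3][C:6](C)=O)[C:5](N)=O`

The bonds to be made and broken lie among the labelled atoms C5, C6, C7 and O3 of `C=[C:7]([O:3][C:6](C)=O)[C:5](N)=O>>C[C:6](=O)[C:5](N)=O.C=[C:7]=[O:3]`. A carbon-carbon bond forms, a carbon-carbon bond breaks, a carbon-oxygen bond breaks and a carbon-oxygen single bond becomes a double bond: this pattern the step shares with the other members of its class, steps that start from one molecule, all from two public data sets, all recomputed alike. The sorting looks at the changing bonds and at which of them share an atom, at nothing beyond in the molecule; the members hold up to 10 non-hydrogen atoms.

The reactant is a primary amide with an acetate ester on the carbon next to its carbonyl. That carbon is C7, which carries a double bond to a terminal methylene, a single bond to C5 and a single bond to O3. C5 is the amide carbon, with its carbonyl oxygen and its amino group. O3 is the ester oxygen linking C7 to C6, and C6 is the acetyl carbon, with a carbonyl oxygen and a methyl group. One bond forms, C6-C5, and two break, C5-C7 and C6-O3. C7-O3 rises to a double bond. At the saddle point the reacting atoms form a ring of four atoms: C5, C7, O3 and C6 in turn. Two molecules come out. The new C6-C5 bond joins the two carbonyl carbons in a keto amide. The other product is ketene: C7 now bears the methylene carbon and O3 alone, and O3 bears C7 alone.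

Counted from the minimum at the reactant end of the path: electronic energies, gas phase, geometries from B3LYP-D3(BJ)/def2-SVP throughout. Between M06-2X/def2-TZVP and ωB97M-V/def2-TZVP this step's barrier moves by -1.5 kcal/mol: from 87.8 kcal/mol to 86.3 kcal/mol. Over 107 steps of the class, computed alike, that change has a median of -1.2 kcal/mol; its middle eight tenths run from -2.2 kcal/mol to 0.0 kcal/mol: this step lies inside that span. For a next step of this class computed alike, add the class's median to its barrier at M06-2X/def2-TZVP and allow 1.2 kcal/mol either way for the barrier at ωB97M-V/def2-TZVP: in the class itself that held for eight of ten or more of the steps. This step's own barriers, 87.8 kcal/mol at M06-2X/def2-TZVP and 86.3 kcal/mol at ωB97M-V/def2-TZVP, differ by 1.5 kcal/mol; the sum with the median, 86.6 kcal/mol, is 0.3 kcal/mol off, within the allowance. This step is one of the 107 steps counted.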